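`Cl[C:9]([CH:5]=[CH2:2])=[CH2:3].CN(C)C(=O)C[CH:4]=[O:8]`

The ring of reacting atoms at the saddle point has six members, C3, C9, C5, C2, O8 and C4, and they can be picked out of the reaction as drawn: `Cl[C:9]([CH:5]=[CH2:2])=[CH2:3].CN(C)C(=O)C[CH:4]=[O:8]>>CN(C)C(=O)C[C@H:4]1[CH2:3][C:9](Cl)=[CH:5][CH2:2][O:8]1`. The step drawn here, read from left to right, is a hetero-Diels-Alder reaction of a diene with a heterodienophile. In the diene, chlorine sits on C9, and C2 and C3 are the two open ends. In the aldehyde, C4 is double-bonded to O8 and carries the chain that ends in the dimethylamide group. Two bonds form: C3-C4 and C2-O8. C4-O8 drops to a single bond, C3-C9 and C5-C2 drop to single bonds, and C9-C5 rises to a double bond. The product is a six-membered ring containing O8, with the chlorine still on C9.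

The saddle point and the minima on both sides were optimised at B3LYP-D3(BJ)/def2-SVP, and every other level here is a single point on those geometries. How high is the barrier for this step, and what number does each of the other levels put on it?

Here the level is B3LYP-D3(BJ)/def2-SVP in the gas phase, energies are told in electronic energy and a barrier is measured from the separated molecules, save where something else is named. The calculation gives a barrier of 20.1 kcal/mol above the separated molecules, in electronic energy at B3LYP-D3(BJ)/def2-SVP in the gas phase. The whole step comes with a -29.1 kcal/mol reaction energy between the separate, relaxed molecules of the two sides, in electronic energy at B3LYP-D3(BJ)/def2-SVP in the gas phase.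

Now keep the functional and swap the basis set. This single point yields a barrier of 19.2 kcal/mol above the separated molecules, in electronic energy at B3LYP-D3(BJ)/6-31G(d)//B3LYP-D3(BJ)/def2-SVP in the gas phase. For the whole step it has a -29.2 kcal/mol reaction energy between the separate, relaxed molecules of the two sides, in electronic energy at B3LYP-D3(BJ)/6-31G(d)//B3LYP-D3(BJ)/def2-SVP in the gas phase. In electronic energy in the gas phase, the change from B3LYP-D3(BJ)/def2-SVP to B3LYP-D3(BJ)/6-31G(d)//B3LYP-D3(BJ)/def2-SVP moves the barrier, counted from the separated molecules, by 0.9 kcal/mol: the two values count as about the same.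

What happens when the basis set stays and the functional is swapped? The answer is a barrier of 22.6 kcal/mol above the separated molecules, in electronic energy at M06-2X/6-31G(d)//B3LYP-D3(BJ)/def2-SVP in the gas phase. Beside it stands a -35.4 kcal/mol reaction energy between the separate, relaxed molecules of the two sides, in electronic energy at M06-2X/6-31G(d)//B3LYP-D3(BJ)/def2-SVP in the gas phase. In electronic energy in the gas phase, the change from B3LYP-D3(BJ)/def2-SVP to M06-2X/6-31G(d)//B3LYP-D3(BJ)/def2-SVP raises the barrier, counted from the separated molecules, by 2.5 kcal/mol.

The same functional can then be paired with the triple-zeta basis set. That pairing returns a barrier of 26.1 kcal/mol above the separated molecules, in electronic energy at M06-2X/def2-TZVP//B3LYP-D3(BJ)/def2-SVP in the gas phase. The whole step now carries a -29.9 kcal/mol reaction energy between the separate, relaxed molecules of the two sides, in electronic energy at M06-2X/def2-TZVP//B3LYP-D3(BJ)/def2-SVP in the gas phase. In electronic energy in the gas phase, the change from B3LYP-D3(BJ)/def2-SVP to M06-2X/def2-TZVP//B3LYP-D3(BJ)/def2-SVP raises the barrier, counted from the separated molecules, by 6.0 kcal/mol.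

One more swap of functional remains, with the triple-zeta basis set kept. Here the saddle point stands at a barrier of 20.6 kcal/mol above the separated molecules, in electronic energy at PBE0-D3(BJ)/def2-TZVP//B3LYP-D3(BJ)/def2-SVP in the gas phase. The product side comes with a -32.7 kcal/mol reaction energy between the separate, relaxed molecules of the two sides, in electronic energy at PBE0-D3(BJ)/def2-TZVP//B3LYP-D3(BJ)/def2-SVP in the gas phase. In electronic energy in the gas phase, the change from B3LYP-D3(BJ)/def2-SVP to PBE0-D3(BJ)/def2-TZVP//B3LYP-D3(BJ)/def2-SVP moves the barrier, counted from the separated molecules, by 0.5 kcal/mol: the two values count as about the same.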